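`Fc1cc(F)cc([C:3](=[O:6])[N-:8][N+:9]#[C:4]c2ccccc2)c1`

Look at the chain on the left and read it atom by atom with me. C3 carries the carbonyl oxygen O6 and a phenyl ring with two fluorine atoms on it. Its other neighbour is N8, which bears the formal negative charge. N8 is joined to N9, which bears the formal positive charge, and N9 is triple-bonded to C4. C4 carries a plain phenyl ring. O6 and C4 stand at the two ends of the chain O6, C3, N8, N9, C4. Here is the reaction as drawn: `Fc1cc(F)cc([C:3](=[O:6])[N-:8][N+:9]#[C:4]c2ccccc2)c1>>Fc1cc(F)cc(-[c:3]2[o:6][c:4](-c3ccccc3)[n:9][n:8]2)c1`. What does the drawing tell you? C4-O6 is the new bond. The product holds a five-membered ring of two carbons, two nitrogens and one oxygen.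

The step drawn here, read from left to right, is a ring closure of an N-acyl nitrile imine to a 1,3,4-oxadiazole.

Two questions are open for you now. How high is the saddle point on the way to that ring? And when somebody quotes "the barrier", which number is meant?

Let us fix our footing: what follows is electronic energy at ωB97M-V/def2-TZVP on geometries from B3LYP-D3(BJ)/def2-SVP in the gas phase wherever nothing else is named, with each barrier counted from the reactant at its lowest located minimum. The bare climb comes out as a barrier of 5.4 kcal/mol in electronic energy above the reactant at its lowest located minimum at ωB97M-V/def2-TZVP//B3LYP-D3(BJ)/def2-SVP in the gas phase.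

Now take the other kinds of energy one at a time. With zero-point energy included, you have a barrier of 5.0 kcal/mol in electronic energy with zero-point energy above the reactant at its lowest located minimum at ωB97M-V/def2-TZVP//B3LYP-D3(BJ)/def2-SVP in the gas phase. What about enthalpy? Here the calculation arrives at a barrier of 4.4 kcal/mol in enthalpy above the reactant at its lowest located minimum at ωB97M-V/def2-TZVP//B3LYP-D3(BJ)/def2-SVP in the gas phase. And free energy? The saddle point stands at a barrier of 6.0 kcal/mol in free energy (harmonic, 1 atm) above the reactant at its lowest located minimum at ωB97M-V/def2-TZVP//B3LYP-D3(BJ)/def2-SVP in the gas phase. Put as a shift, going from electronic energy to free energy (harmonic, 1 atm) at B3LYP-D3(BJ)/def2-SVP in the gas phase moves the barrier, counted from the reactant at its lowest located minimum, by 0.6 kcal/mol, which counts as about the same.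

The low modes are the next choice. Treated after Grimme, they leave you with a barrier of 5.7 kcal/mol in free energy (low modes after Grimme, 1 atm) above the reactant at its lowest located minimum at ωB97M-V/def2-TZVP//B3LYP-D3(BJ)/def2-SVP in the gas phase.

What remains is the standard state. The standard state of a free energy for a dissolved species is the fixed reference concentration at which that species is taken to stand. On that footing, the harmonic treatment gives a barrier of 6.0 kcal/mol in free energy (harmonic, 1 M) above the reactant at its lowest located minimum at ωB97M-V/def2-TZVP//B3LYP-D3(BJ)/def2-SVP in the gas phase. With the low modes after Grimme, you get a barrier of 5.7 kcal/mol in free energy (low modes after Grimme, 1 M) above the reactant at its lowest located minimum at ωB97M-V/def2-TZVP//B3LYP-D3(BJ)/def2-SVP in the gas phase.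

Where does the step lead? The closure ends with a -39.5 kcal/mol reaction energy in electronic energy between the minima at the two ends of the path at ωB97M-V/def2-TZVP//B3LYP-D3(BJ)/def2-SVP in the gas phase. The path also shows a -31.2 kcal/mol reaction energy in electronic energy between the minima at the two ends of the path at B3LYP-D3(BJ)/def2-SVP in the gas phase.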